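`FC(F)(F)[C:3]([CH:6]=[CH2:1])=[CH2:5].C[C:9](C=O)=[CH2:2]`

The question is how high the barrier is when six dienes that differ in one group on C3 add to the same dienophile, and which other quantity changes from member to member along with that barrier.

The answer begins with the groups on the reacting atoms, and `FC(F)(F)[C:3]([CH:6]=[CH2:1])=[CH2:5].C[C:9](C=O)=[CH2:2]>>C[C@@:9]1(C=O)[CH2:5][C:3](C(F)(F)F)=[CH:6][CH2:1][CH2:2]1` shows the trifluoromethyl member as drawn. In the diene `FC(F)(F)[C:3]([CH:6]=[CH2:1])=[CH2:5]` the two outer carbons, C1 and C5, are methylene ends. Of the inner carbons, C6 bears a hydrogen and C3 bears the trifluoromethyl group. The dienophile `C[C:9](C=O)=[CH2:2]` has a methylene end, C2, and a carbon, C9, that bears a methyl group and a formyl group. This dienophile serves all six members, and the labels of the reacting atoms stay the same throughout.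

Two bonds form: C1-C2 and C5-C9. C1 meets the methylene end of the dienophile, and C5 meets the carbon with the formyl group. Nothing leaves either molecule. The reacting atoms form a ring of six atoms at the transition state: C1, C2, C9, C5, C3 and C6. In the product `C[C@:9]1(C=O)[CH2:2][CH2:1][CH:6]=[C:3](C(F)(F)F)[CH2:5]1`, C6-C3 rises to a double bond, while C1-C6, C3-C5 and C2-C9 each drop to a single bond.

What differs sits in one place. C3 belongs to the new ring, yet it forms no new bond of its own. It is joined directly to C5 and to C6, so the varied group stands next to C5, one of the atoms that takes up a new bond. C1, the other diene end, is reached from C3 through C6. In the product, C5 lies between C3 and C9, so one methylene separates the ring atom with the varied group from the ring atom with the formyl group.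

Drawn side by side, the six fall into three sets by the atom that joins the group to C3. Carbon does so in `C=CC(=C)C(F)(F)F` and `C=CC(=C)C`, the trifluoromethyl and methyl members, where that carbon bears three fluorines or three hydrogens. Oxygen does so in `C=CC(=C)OC`, the methoxy member, where the oxygen also bears a methyl group. A single halogen atom does so in `C=CC(=C)F`, `C=CC(=C)Br` and `C=CC(=C)Cl`, the fluoro, bromo and chloro members.

Three questions now stand open. How high is each barrier? How far has each new bond come at the transition state? Does the energy of the whole reaction change along with the barrier?

The barriers come first, and they need a convention: unless the sentence names something else, read every energy as electronic energy at ωB97M-V/def2-TZVP on geometries from B3LYP-D3(BJ)/def2-SVP in the gas phase and every barrier as measured from the separated molecules. The two groups joined through carbon make one pair: the barrier in electronic energy above the separated molecules at ωB97M-V/def2-TZVP//B3LYP-D3(BJ)/def2-SVP in the gas phase for the trifluoromethyl member, 18.4 kcal/mol, and that for the methyl member, 19.3 kcal/mol, are about the same. Setting the fluoro member beside the methoxy member, the barrier in electronic energy above the separated molecules at ωB97M-V/def2-TZVP//B3LYP-D3(BJ)/def2-SVP in the gas phase for the fluoro member, 20.8 kcal/mol, and that for the methoxy member, 21.2 kcal/mol, are about the same. The bromo and chloro members stand side by side as well: the barrier in electronic energy above the separated molecules at ωB97M-V/def2-TZVP//B3LYP-D3(BJ)/def2-SVP in the gas phase for the bromo member, 20.1 kcal/mol, and that for the chloro member, 20.2 kcal/mol, are about the same. Across the members, the calculation spans a range of 2.8 kcal/mol between the lowest and the highest value of the barrier in electronic energy above the separated molecules at ωB97M-V/def2-TZVP//B3LYP-D3(BJ)/def2-SVP in the gas phase in the series.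

The next matter is the transition state itself. Bond orders are Wiberg bond orders in the IAO basis, at B3LYP-D3(BJ)/def2-SVP. Where on the path does the saddle point stand? The transition state is early in all six members. Which of C1-C2 and C5-C9 has come further? Two members with different joining atoms can open the answer. C1-C2 has covered 44% of the way to its product bond order at the transition state of the trifluoromethyl member, and C5-C9 has covered 20% of the way to its product bond order. For the group joined through oxygen, C1-C2 has covered 50% of the way to its product bond order at the transition state of the methoxy member, and C5-C9 has covered 20% of the way to its product bond order. Among the members with a halogen atom on C3, at the transition state of the chloro member, C5-C9 is less advanced than C1-C2. The two bonds can also be averaged into one figure for a member. On average the two forming bonds stand at 33% of their change in bond order at the transition state of the fluoro member, and on average the two forming bonds stand at 33% of their change in bond order at the transition state of the bromo member.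

How evenly do the two bonds change? Synchronicity puts a number on that question for each member. For the groups in the order used above, the optimised structures give a synchronicity of 0.63 at the transition state of the trifluoromethyl member, a synchronicity of 0.56 at the transition state of the methyl member and a synchronicity of 0.56 at the transition state of the fluoro member. The remaining three have a synchronicity of 0.57 at the transition state of the methoxy member, a synchronicity of 0.62 at the transition state of the bromo member and a synchronicity of 0.61 at the transition state of the chloro member.

One quantity remains, and it concerns the two ends of the reaction. Each member turns two separate molecules into one ring, and in each product the varied group stands on C3, at the double bond to C6. Now the reaction energies. In rising order of the reaction energy in electronic energy between the separate, relaxed molecules of the two sides at ωB97M-V/def2-TZVP//B3LYP-D3(BJ)/def2-SVP in the gas phase: the trifluoromethyl member, -47.0 kcal/mol; the bromo member, -44.8 kcal/mol, and the chloro member, -44.6 kcal/mol, about the same; the methyl member, -43.5 kcal/mol, and the methoxy member, -43.4 kcal/mol, and the fluoro member, -43.3 kcal/mol, about the same. Does the reaction energy go along with the barrier here? Among the six members, in every pair that differs in both, the lower barrier in electronic energy above the separated molecules at ωB97M-V/def2-TZVP//B3LYP-D3(BJ)/def2-SVP in the gas phase goes with the lower reaction energy between the separate, relaxed molecules of the two sides; in two further pairs the barrier differs though the reaction energy does not.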